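What is joined to what in this step, and which atoms change partners?

Let us take the groups on and next to the reacting atoms straight from the drawing: `C1C[C:2](=[O+:3][O-:6])C1.Fc1ccc(C[SH:9])cc1>>Fc1ccc(C[S:9][C:2]2([O:3][OH:6])CCC2)cc1`. The step drawn here, read from left to right, is an addition of the S-H bond of a single thiol molecule across a carbonyl oxide, computed in the gas phase.

On the left stand two molecules. The carbonyl oxide is built on a ring of four carbon atoms. C2 is the ring atom that carries the oxygen chain, and its two neighbours in the ring are methylene carbons. C2 is doubly bonded to O3, which bears the formal positive charge, and O3 is joined to the terminal O6, which bears the formal negative charge. In the thiol, S9 carries H9 and a methylene group, and that methylene group is attached to a benzene ring with a fluorine atom para to it.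

On the right stands a single molecule, a cyclobutane with both new substituents on C2. One of them is a sulfur link: S9 joins C2 to the fluorobenzyl methylene group. The other is a hydroperoxy group: C2 carries O3, O3 carries O6, and O6 ends in H9. Both oxygens are neutral as drawn.

Two bonds are new on the product side, C2-S9 and O6-H9. S9-H9 breaks, and H9 passes from S9 to O6. C2-O3 drops to a single bond.

The two levels differ in how the energy is computed, not in the structures: the geometries are those of B3LYP-D3(BJ)/def2-SVP; by reaction energy is meant the difference between the separate, relaxed molecules of the two sides; the energies are electronic, in the gas phase. This step's reaction energy reads -51.8 kcal/mol at M06-2X/def2-TZVP and -50.9 kcal/mol at ωB97M-V/def2-TZVP: the reaction energy shifts by +0.9 kcal/mol. In this class, with 92 steps counted, the same change of level shifts the reaction energy by +0.9 kcal/mol in the median, by +0.7 kcal/mol to +1.2 kcal/mol in eight of ten; among those counted, this step lies inside that span. On a further step of the class, the class's rule gives that step's reaction energy at ωB97M-V/def2-TZVP as the one at M06-2X/def2-TZVP plus 0.9 kcal/mol, allowing 0.3 kcal/mol (how far that span reaches from its median); that margin is on the change of level alone. On this step -51.8 kcal/mol plus 0.9 kcal/mol gives -50.9 kcal/mol, which is the value computed at ωB97M-V/def2-TZVP to the tenth; if the 0.9 kcal/mol is left out, the gap comes to 0.9 kcal/mol.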